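`CC/[CH:7]=[N+:6](/C)[CH2-:8].COC(=O)C[C:9]#[CH:2]`

We begin with the ring in which the bonds change: five reacting atoms, with C7, N6 and C8 from one molecule and C9 and C2 from the other. Let us put both molecules on the board. One is `CC/[CH:7]=[N+:6](/C)[CH2-:8]`. Here N6 bears a formal positive charge and a methyl group, C8 is a methylene end with a formal negative charge, and C7 bears an ethyl group and one hydrogen. C7-N6 is drawn as a double bond. The other molecule is `COC(=O)C[C:9]#[CH:2]`. Its triple bond is C2-C9, with a hydrogen on C2, and on C9 a methylene group that carries the ester group.

Now the fork. Each path joins C7 to one alkyne carbon and C8 to the other, and there are two ways to do that. On the substituted carbon at unsubstituted carbon path we draw `CC/[CH:7]=[N+:6](/C)[CH2-:8].COC(=O)C[C:9]#[CH:2]>>CC[C@@H:7]1[N:6](C)[CH2:8][C:9](CC(=O)OC)=[CH:2]1`: a new bond C7-C2 forms, and a new bond C8-C9 forms. On the substituted carbon at substituted carbon path we draw `CC/[CH:7]=[N+:6](/C)[CH2-:8].COC(=O)C[C:9]#[CH:2]>>CC[C@H:7]1[N:6](C)[CH2:8][CH:2]=[C:9]1CC(=O)OC`: here C7-C9 forms, and C8-C2 forms. Two bonds form in each case. In both drawn products C7-N6 drops to a single bond, the formal charges on N6 and C8 are gone, and C2-C9 stands as a double bond in a ring of five atoms. The ester side chain stays on C9, and the two products differ in what C9 is joined to: C8 in one, C7 in the other.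

We need a measure of progress along a bond, and by bond order is meant the Wiberg bond order in the IAO basis, at B3LYP-D3(BJ)/def2-SVP. Three things are then open. How far has each new bond come at each transition state? Is one new bond further along than its partner? What barrier does each path have from the common starting point?

We take the transition state where C7 meets C2. Its geometry shows lengths of 2.45 Å for C7-C2 and 2.55 Å for C8-C9 at the transition state of the substituted carbon at unsubstituted carbon path. How much of the change in bond order is done at this point? C7-C2 has made 20% of its change in bond order, and C8-C9 has made 18% of its change in bond order.

Now we move to the transition state where C7 meets C9. The optimised structure has lengths of 2.55 Å for C7-C9 and 2.46 Å for C8-C2 at the transition state of the substituted carbon at substituted carbon path. We ask the same question of these two bonds. C7-C9 has made 18% of its change in bond order, and C8-C2 has made 20% of its change in bond order.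

Next we want heights on the board. Energies are given in electronic energy at ωB97M-V/def2-TZVP//B3LYP-D3(BJ)/def2-SVP in the gas phase and a barrier is counted from the separated molecules, unless something else is named. What do the two paths show from their shared start? In the calculation, the barrier in electronic energy above the separated molecules at ωB97M-V/def2-TZVP//B3LYP-D3(BJ)/def2-SVP in the gas phase on the substituted carbon at substituted carbon path, -0.5 kcal/mol, and that on the substituted carbon at unsubstituted carbon path, 0.0 kcal/mol, are about the same. We write the gap beside them: the barrier in electronic energy above the separated molecules at ωB97M-V/def2-TZVP//B3LYP-D3(BJ)/def2-SVP in the gas phase of the substituted carbon at unsubstituted carbon path and that of the substituted carbon at substituted carbon path lie 0.5 kcal/mol apart, which counts as about the same. With that gap in front of us, the substituted carbon at substituted carbon path and the substituted carbon at unsubstituted carbon path lie too close to name a winner.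

What sets the two transition states apart? We go one question at a time. Which of the two new bonds is the shorter in each structure? Here C8-C2 at the transition state of the substituted carbon at substituted carbon path, 2.46 Å, is shorter than C7-C9, 2.55 Å, while C8-C9 at the transition state of the substituted carbon at unsubstituted carbon path, 2.55 Å, is longer than C7-C2, 2.45 Å. Does either new bond have the lead in bond order? At the transition state of the substituted carbon at substituted carbon path, C8-C2 and C7-C9 are about equally far along, and C7-C2 and C8-C9 are about equally far along at the transition state of the substituted carbon at unsubstituted carbon path. Where do these structures stand along the way from the separated molecules to the ring? The calculation tells us that the transition state is early in both paths.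

At the other end of the board stand the two rings, `CC[C@H]1C=C(CC(=O)OC)CN1C` and `CC[C@@H]1C(CC(=O)OC)=CCN1C`, and the reaction energy in electronic energy between the separate, relaxed molecules of the two sides at ωB97M-V/def2-TZVP//B3LYP-D3(BJ)/def2-SVP in the gas phase on the substituted carbon at substituted carbon path, -87.4 kcal/mol, and that on the substituted carbon at unsubstituted carbon path, -87.8 kcal/mol, are about the same. One pair of barriers remains to be written down, from the level of the geometries themselves: the barrier in electronic energy above the separated molecules at B3LYP-D3(BJ)/def2-SVP in the gas phase on the substituted carbon at substituted carbon path, -4.1 kcal/mol, and that on the substituted carbon at unsubstituted carbon path, -3.5 kcal/mol, are about the same.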